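Notes for later. At the reactant end of the path every bond stands as drawn. Start with the drawing: `C1CC[CH:4]=[N+:3]([O-:2])C1.C[C:7]#[C:8]c1ccoc1>>C[C:7]1=[C:8](c2ccoc2)[C@H:4]2CCCC[N:3]2[O:2]1`.

On the left are two molecules. The first, `C1CC[CH:4]=[N+:3]([O-:2])C1`, is a six-membered ring with a double bond between C4 and N3. Four methylene carbons complete the ring, and C4 carries one hydrogen. N3 bears the formal positive charge and is also bonded to O2, which bears the formal negative charge. The second, `C[C:7]#[C:8]c1ccoc1`, has the triple bond C7-C8. C7 bears a methyl group, and C8 bears a furan ring, attached through a ring carbon.

Now across the arrow. C4-C8 and O2-C7 form. C4-N3 drops to a single bond. C8-C7 is drawn as a triple bond on the left and a double bond on the right. O2-N3 is drawn as a single bond on both sides. The product, `C[C:7]1=[C:8](c2ccoc2)[C@H:4]2CCCC[N:3]2[O:2]1`, has a new five-membered ring fused to the six-membered ring of the first molecule. Walking round the new ring: O2, N3, C4, C8, C7, back to O2. Neither N3 nor O2 bears a formal charge in the drawn product, and C4 is drawn as a stereocentre.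

The step drawn here, read from left to right, is a 1,3-dipolar cycloaddition of a nitrone to an alkyne.

Conventions here: energies are given in electronic energy at B3LYP-D3(BJ)/def2-SVP in the gas phase and a barrier is counted from the complex of the two partners, unless something else is named. Also, bond orders are Wiberg bond orders in the IAO basis.

Look at C4 with C8 and at O2 with C7: once 24% of the stretch of the path in which the bonds change lies behind, the electronic energy at B3LYP-D3(BJ)/def2-SVP in the gas phase has come to 12.5 kcal/mol above the complex of the two partners; C4-C8 measures 2.50 Å (bond order 0.12), O2-C7 measures 2.27 Å (0.15).

Where does the transition state lie? The transition state lies at 45% of the stretch of the path in which the bonds change.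

How high does it stand? The calculation gives a 15.9 kcal/mol barrier in electronic energy above the complex of the two partners at B3LYP-D3(BJ)/def2-SVP in the gas phase. Beside that goes a 17.9 kcal/mol barrier in electronic energy above the complex of the two partners at ωB97M-V/def2-TZVP//B3LYP-D3(BJ)/def2-SVP in the gas phase.

How much of the change in bond order is done at that saddle point? The two forming bonds have made 32% of their change in bond order at the transition state, on average: by that measure (under 40% early, over 60% late) it is early; where it lies on the way, in per cent of the stretch, is another measure.

Which of the two new bonds, C4-C8 or O2-C7, has come further there? O2-C7 and C4-C8 are about equally far along at the transition state.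

And along the path as a whole, do these two bonds change together or one after the other? Along the path O2-C7 and C4-C8 change together.

Where along the stretch does each one reach its midpoint? C4-C8 is half changed at 58% of the stretch of the path in which the bonds change, and O2-C7 is half changed at 58% of that stretch.

Now C4-C8 and O2-C7 once more: once 99% of the stretch of the path in which the bonds change lies behind, the electronic energy at B3LYP-D3(BJ)/def2-SVP in the gas phase has come to 23.8 kcal/mol below the complex of the two partners; C4-C8 measures 1.62 Å (bond order 0.91), O2-C7 measures 1.43 Å (0.99).

At 99% of that stretch the path is not yet at its end: the energy there lies 13.9 kcal/mol above the minimum at the product end of the path. The step as a whole comes with a reaction energy that comes to -37.7 kcal/mol in electronic energy between the minima at the two ends of the path at B3LYP-D3(BJ)/def2-SVP in the gas phase.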